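`C=[C:6]=[CH2:5].C[C:9](=O)[CH:3](C)C`

Two bonds have to be made, C3-C6 and C9-C5, and one has to be broken, C3-C9, and you can read all three off the reaction as drawn: `C=[C:6]=[CH2:5].C[C:9](=O)[CH:3](C)C>>C=[C:6]([CH2:5][C:9](C)=O)[CH:3](C)C`. Its class: steps of two public data sets, computed anew, in which bonds between the same elements form, break and change their order in the same pattern.

Look at the left side with me. What is the first molecule? It is allene, `C=[C:6]=[CH2:5]`: three carbons in a row, joined by two double bonds. The central carbon, C6, bears no hydrogen. C5 is one of the two methylene ends, with two hydrogens; the other end carries no label. And the second molecule? It is a ketone, `C[C:9](=O)[CH:3](C)C`. Its carbonyl carbon, C9, bears the oxygen, a methyl group and C3. C3 bears one hydrogen and two methyl groups: an isopropyl group, attached through C3.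

Now take the single bond that you have to cut. C3-C9 breaks, and the two carbons it joined part company: the isopropyl group goes to the central allene carbon, the acetyl group to the methylene end. Which double bond of the allene is touched? C5-C6 drops to a single bond. The other double bond, from C6 to the unlabelled methylene end, stands unchanged in the product. Do you see any hydrogen change its place? You do not: every hydrogen stays on the carbon that bore it. How are the reacting atoms arranged at the transition state? C3, C6, C5 and C9 form a ring of four atoms there.

What do you get on the right? The product, `C=[C:6]([CH2:5][C:9](C)=O)[CH:3](C)C`, is again a ketone, with C9 now joined to C5 in place of C3, and with C6 bearing the isopropyl group, C5 and its double bond to the methylene end.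

Gas phase, electronic energies, barriers from the separated molecules; the geometries come from B3LYP-D3(BJ)/def2-SVP. From M06-2X/def2-TZVP to ωB97M-V/def2-TZVP this step's barrier goes from 80.7 kcal/mol to 81.4 kcal/mol: by +0.7 kcal/mol. Among the 189 steps of its class computed alike the median move is +0.1 kcal/mol; between -1.0 kcal/mol and +1.5 kcal/mol lie eight of ten: this step lies inside that span. The class's median move, +0.1 kcal/mol, is small: what counts on a next step of this class computed alike is the allowance: the barrier at M06-2X/def2-TZVP with the median added came within 1.4 kcal/mol of the barrier at ωB97M-V/def2-TZVP in eight of ten or more of these steps. For this step too the sum came within the allowance: 80.8 kcal/mol, 0.6 kcal/mol from its barrier at ωB97M-V/def2-TZVP; without the median added the miss is 0.7 kcal/mol; this step is itself among the 189 steps counted.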